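Two bonds have to change in `COc1ccc(C[CH:8]=[O+:4][BH3-:3])cc1>>COc1ccc(C[CH2:8][O:4][BH2:3])cc1`: reading the drawing from left to right, H3-C8 forms and B3-H3 breaks. The step drawn here, read from left to right, is a hydride shift from boron to carbon in the Lewis adduct of a borane and a carbonyl compound. In the same step C8-O4 drops to a single bond, and the formal charges that O4 and B3 carry in the left-hand structure are gone on the right. The methoxy-bearing ring is joined to C8 through a methylene group and carries no label of its own.

How high is the saddle point between these two structures? Several numbers, all correct, can be quoted for one and the same saddle point. Which kind of energy is meant, and at which structure does the count start?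

The setting, unless another is named: electronic energy, ωB97M-V/def2-TZVP//B3LYP-D3(BJ)/def2-SVP, the gas phase, with a barrier measured from the reactant at its lowest located minimum. On that footing the calculation arrives at a 14.1 kcal/mol barrier above the reactant at its lowest located minimum, in electronic energy at ωB97M-V/def2-TZVP//B3LYP-D3(BJ)/def2-SVP in the gas phase. With the zero-point term included, the step has a 13.2 kcal/mol barrier above the reactant at its lowest located minimum, in electronic energy with zero-point energy at ωB97M-V/def2-TZVP//B3LYP-D3(BJ)/def2-SVP in the gas phase. At B3LYP-D3(BJ)/def2-SVP in the gas phase, electronic energy with zero-point energy in place of electronic energy moves the barrier, counted from the reactant at its lowest located minimum, by 0.9 kcal/mol: the two values count as about the same. Enthalpy comes next, with a 12.9 kcal/mol barrier above the reactant at its lowest located minimum, in enthalpy at ωB97M-V/def2-TZVP//B3LYP-D3(BJ)/def2-SVP in the gas phase. At B3LYP-D3(BJ)/def2-SVP in the gas phase, enthalpy in place of electronic energy lowers the barrier, counted from the reactant at its lowest located minimum, by 1.2 kcal/mol. Free energy comes after that, and the harmonic treatment yields a 13.6 kcal/mol barrier above the reactant at its lowest located minimum, in free energy (harmonic, 1 atm) at ωB97M-V/def2-TZVP//B3LYP-D3(BJ)/def2-SVP in the gas phase. At B3LYP-D3(BJ)/def2-SVP in the gas phase, free energy (harmonic, 1 atm) in place of electronic energy moves the barrier, counted from the reactant at its lowest located minimum, by 0.5 kcal/mol: the two values count as about the same. Handling the low modes after Grimme brings a 13.6 kcal/mol barrier above the reactant at its lowest located minimum, in free energy (low modes after Grimme, 1 atm) at ωB97M-V/def2-TZVP//B3LYP-D3(BJ)/def2-SVP in the gas phase.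

The standard state of a free energy for dissolved species is the reference concentration at which each species is counted. On that concentration scale, the harmonic treatment yields a 13.6 kcal/mol barrier above the reactant at its lowest located minimum, in free energy (harmonic, 1 M) at ωB97M-V/def2-TZVP//B3LYP-D3(BJ)/def2-SVP in the gas phase. The low-mode treatment on this scale brings a 13.6 kcal/mol barrier above the reactant at its lowest located minimum, in free energy (low modes after Grimme, 1 M) at ωB97M-V/def2-TZVP//B3LYP-D3(BJ)/def2-SVP in the gas phase. At B3LYP-D3(BJ)/def2-SVP in the gas phase, free energy (low modes after Grimme, 1 M) in place of electronic energy moves the barrier, counted from the reactant at its lowest located minimum, by 0.5 kcal/mol: the two values count as about the same.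

Every count so far starts at the reactant in its lowest minimum, and this reactant is a single molecule. The path from the saddle point also ends in a minimum of its own on the reactant side, and that structure is a starting point in its own right. What is the height of the saddle point when the count starts there? The climb from that minimum comes out as a 14.2 kcal/mol barrier above the minimum at the reactant end of the path, in electronic energy at ωB97M-V/def2-TZVP//B3LYP-D3(BJ)/def2-SVP in the gas phase.

What remains is where the step leads. On the right, the former H3 is bonded to C8, and O4 links C8 to B3 through single bonds. The step shows a reaction energy that comes to -37.2 kcal/mol between the minima at the two ends of the path, in electronic energy at ωB97M-V/def2-TZVP//B3LYP-D3(BJ)/def2-SVP in the gas phase. The path shows a reaction energy that comes to -36.8 kcal/mol between the minima at the two ends of the path, in electronic energy at B3LYP-D3(BJ)/def2-SVP in the gas phase.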